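What sits on the reacting atoms can be read straight off the drawing: `CC(=O)[N-:9][N+:7](C)=[CH2:3].[CH2:2]=[CH2:5]>>CC(=O)[N:9]1[N:7](C)[CH2:3][CH2:2][CH2:5]1`. As drawn, from left to right, this step is a 1,3-dipolar cycloaddition of an azomethine imine to an alkene.

Start at N9. It carries the acetyl group and a formal negative charge. Inside that group, the carbonyl carbon is the atom bonded to N9, and it bears the oxygen and a methyl group of its own; neither of those is a reacting atom. The neighbour N7 carries a methyl group and a formal positive charge, and it is drawn double-bonded to C3. C3 is a bare methylene end, with two hydrogens on it and no other group. The three atoms N9, N7 and C3 make up the chain that reacts, with one substituent on each nitrogen and none on the carbon end.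

The other partner is ethylene. C2 and C5 are joined by a double bond, and each bears two hydrogens and no other group. The two carbons carry the same groups, so swapping C2 and C5 gives the same product.

Now the bonds. The new bond C3-C2 forms at the carbon end of the chain. The new bond N9-C5 forms at the nitrogen end. These are the two bonds that form, and between them they tie the two ethylene carbons across the ends of the chain. C3-N7 drops to a single bond, and C2-C5 drops to a single bond as well. The bond between the two nitrogens is drawn on both sides of the arrow, and the drawing shows no bond broken outright.

On the product side, both nitrogens are drawn neutral. N9 keeps the acetyl group and N7 keeps the methyl group, and each nitrogen is now bonded to three atoms. C3, C2 and C5 have all become methylene groups, three in a row, running from N7 round to N9. The product is a saturated ring of five atoms: two adjacent nitrogens and three carbons.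

Counted from the complex of the two partners, the energies are electronic, at B3LYP-D3(BJ)/def2-SVP in the gas phase; how far a bond has come is measured by the share made of its change in Wiberg bond order from end to end of the path. The barrier comes to 5.8 kcal/mol, the reaction energy to -44.4 kcal/mol. The saddle point has C3-C2 at 2.26 Å (bond order 0.33) and N9-C5 at 2.30 Å (bond order 0.27). There the two forming bonds have come 30% of their way on the mean; in its class, 120 steps computed alike, the median is 31% and eight of ten lie between 27% and 34%: this step lies inside that span. Cut in two at their median reaction energy, -37.5 kcal/mol, these steps part so: the more downhill half has its saddle points at a median of 31%, the other half at 32%: in this class the two halves do not part clearly; this step is of the more downhill half. Its class beside two others computed alike, in the order of their median reaction energies; each gives that median and the median of how far the bonds have come at the saddle points: this step's class, 120 steps: -37.5 kcal/mol, 31%; a 1,3-dipolar cycloaddition of an azide to an alkene, 434 steps: -21.0 kcal/mol, 35%; an electrocyclic ring opening of a cyclobutene, 210 steps: -9.5 kcal/mol, 45%.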